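The groups on and next to the reacting atoms can be read straight off the drawing: `CC[C@@H:2](C(F)(F)F)[C:7](=O)[CH:6]=[N+:9]=[N-:3]>>CC[C@@H:2](C(F)(F)F)[CH:6]=[C:7]=O.[N:9]#[N:3]`. The step drawn here, read from left to right, is a Wolff rearrangement.

On the left stands a diazo ketone, `CC[C@H:2]([C:7](=O)[CH:6]=[N+:9]=[N-:3])C(F)(F)F`. The carbonyl carbon C7 holds the oxygen and has two carbon neighbours, C2 and C6. C2 is a stereocentre: besides C7 it carries a hydrogen, an ethyl group and a trifluoromethyl group. C6 carries one hydrogen and the diazo unit. It is double-bonded to N9, and N9 is double-bonded to N3, with the formal positive charge on N9 and the formal negative charge on N3. The ethyl group and the trifluoromethyl group are the same on both sides of the arrow, and neither side of the drawing has a ring.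

Now the changes. C6-N9 breaks, and N9 and N3 depart as dinitrogen, `[N:9]#[N:3]`, the second product, with N9-N3 drawn as a triple bond. C2-C7 breaks and C2-C6 forms: C2, with its hydrogen, ethyl group and trifluoromethyl group, moves from the carbonyl carbon to the neighbouring carbon. C7-C6 rises to a double bond. The new organic molecule, `CC[C@H:2]([CH:6]=[C:7]=O)C(F)(F)F`, is a ketene: C6 now bears a hydrogen and C2, and C7 bears only C6 and the oxygen. The stereo mark at C2 is drawn with C6 in the place that C7 held, and the other three groups keep their arrangement as drawn.

Barriers from the reactant at its lowest located minimum, in electronic energy, in the gas phase, on geometries optimised at B3LYP-D3(BJ)/def2-SVP. From B3LYP-D3(BJ)/def2-SVP to ωB97M-V/def2-TZVP this step's barrier goes from 44.4 kcal/mol to 34.0 kcal/mol: by -10.4 kcal/mol. Its class, 101 steps computed alike, has a median of -10.2 kcal/mol for that change, with eight of ten from -11.1 kcal/mol to -8.2 kcal/mol: this step lies inside that span. What to allow for on a next step of this class computed alike: 2.0 kcal/mol around the barrier at B3LYP-D3(BJ)/def2-SVP with the class's median added, as in eight of ten or more of these steps. On this step itself 44.4 kcal/mol with the median added gives 34.2 kcal/mol, 0.2 kcal/mol from the 34.0 kcal/mol at ωB97M-V/def2-TZVP: within that allowance; with nothing added the two barriers lie 10.4 kcal/mol apart; this step is one of the 101 steps counted.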